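Student: What happens to the bonds when this nitrone adds to this alkyne, and in what order?

Tutor: Let us go slowly, one atom at a time. Take the reaction as drawn, `C/[N+:2]([O-:4])=[CH:5]/c1ccccc1Cl.c1coc([C:9]#[CH:1])n1>>C[N:2]1[O:4][C:9](c2ncco2)=[CH:1][C@H:5]1c1ccccc1Cl`: the two bonds to be made are C5-C1 and O4-C9. No bond is drawn as breaking outright. C5-N2 drops to a single bond, and C1-C9 drops to a double bond.

As drawn, from left to right, this step is a 1,3-dipolar cycloaddition of a nitrone to an alkyne.

Now read the partners. In `C/[N+:2]([O-:4])=[CH:5]/c1ccccc1Cl`, N2 carries the methyl group and a formal positive charge, O4 carries a formal negative charge, and C5 carries one hydrogen and the chlorophenyl group. In `c1coc([C:9]#[CH:1])n1`, C1 is the terminal carbon with its hydrogen, and C9 holds the oxazole ring. So O4 has to reach C9, and C5 has to reach C1. Every atom of both partners turns up in `C[N:2]1[O:4][C:9](c2ncco2)=[CH:1][C@H:5]1c1ccccc1Cl`. There N2 is bonded to O4, O4 to C9, C9 to C1, C1 to C5, and C5 back to N2. The methyl group stays on N2, the oxazole ring stays on C9, and the chlorophenyl group stays on C5. In the transition state, the reacting atoms form a ring of five atoms.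

Two conventions come next. Here, unless something else is named, barriers are counted from the complex of the two partners and given in electronic energy, in the gas phase, at B3LYP-D3(BJ)/def2-SVP. Bond orders are Wiberg bond orders in the IAO basis.

Now we can walk along the path. Keep your eye on the two pairs of atoms, C5 with C1 and O4 with C9. 26% into the stretch of the path in which the bonds change, the electronic energy at B3LYP-D3(BJ)/def2-SVP in the gas phase stands at 17.4 kcal/mol above the complex of the two partners; C5-C1 is 2.27 Å long (bond order 0.21), O4-C9 is 2.31 Å long (0.15).

Where does the transition state lie? The transition state comes at 40% of the stretch of the path in which the bonds change. How high is that saddle point? The computed profile shows a barrier of 19.7 kcal/mol above the complex of the two partners, in electronic energy at B3LYP-D3(BJ)/def2-SVP in the gas phase. Beside it stands a barrier of 20.6 kcal/mol above the complex of the two partners, in electronic energy at ωB97M-V/def2-TZVP//B3LYP-D3(BJ)/def2-SVP in the gas phase. How far have the two new bonds come at that saddle point? The two forming bonds have made 33% of their change in bond order at the transition state, on average: by that measure (under 40% early, over 60% late) it is early; where it lies on the way, in per cent of the stretch, is another measure.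

Do C5-C1 and O4-C9 change together or one after the other? Along the path C5-C1 changes before O4-C9. C5-C1 has made half of its change by 45% of the stretch of the path in which the bonds change. O4-C9 has made half of its change by 62% of that stretch. The path runs in one stage.

Now look at C5-C1 and O4-C9 again, on the other side of the saddle point. 74% into the stretch of the path in which the bonds change, the electronic energy at B3LYP-D3(BJ)/def2-SVP in the gas phase stands at 0.5 kcal/mol above the complex of the two partners; C5-C1 is 1.64 Å long (bond order 0.87), O4-C9 is 1.82 Å long (0.67).

At 74% of that stretch the path is not yet at its end: the energy there lies 36.1 kcal/mol above the minimum at the product end of the path. The calculation gives a -35.6 kcal/mol reaction energy between the minima at the two ends of the path, in electronic energy at B3LYP-D3(BJ)/def2-SVP in the gas phase.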